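The forecaster could see the drawn structures and which bonds change; it could see no number of the calculation. The reaction as drawn is `C=[C:5](C)[C:3](=O)O.C=[CH:7][NH2:2]>>C=[CH:7][C:5](=C)C.O=[C:3](O)[NH2:2]`. In this exchange, partner A is `C=[C:5](C)[C:3](=O)O`, which bears C3 and C5, and partner B is `C=[CH:7][NH2:2]`, which bears N2 and C7. Two bonds form, C5-C7 and C3-N2, and two break, C3-C5 and N2-C7. Put plainly for anyone who makes molecules, C3 leaves C5 and bonds to N2, while C7 leaves N2 and bonds to C5. The reacting atoms C3, C5, C7 and N2 form a ring of four atoms at the transition state.

The forecaster reasoned that this swap of single bonds through four atoms would get no orbital help. It reasoned that two strong bonds would have to stretch before the new ones gave anything back. The forecaster thought C3 somewhat electrophilic and N2 a good donor, and it reasoned that this polar help on C3-N2 would be the one thing easing the climb. The forecaster expected a barrier in the range of thermal exchanges of carbon-carbon and carbon-nitrogen single bonds. The forecaster judged the overall energy change roughly balanced or mildly favourable, and it reasoned that this would put the transition state near the middle of the path. The forecaster mistook C7 for the nucleophilic carbon, which in an enamine is the far carbon of the double bond, and thought C5 poorly electrophilic, so it reasoned that the polarity on C5-C7 would be mismatched. It expected C5-C7 to be still long and only partly made at the transition state, and it expected N2-C7 to be stretched well beyond a normal single bond.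

Now to the optimised structures, starting with the new carbon-carbon bond. The computed path ends with C5-C7 at 1.47 Å at the product end of the path and passes its saddle point with C5-C7 at 1.82 Å at the transition state. The forecast of 2.15 Å for C5-C7 was 0.33 Å too long.

The carbon-nitrogen bond on its way out starts from N2-C7 at 1.38 Å at the reactant end of the path and stands at N2-C7 at 1.49 Å at the transition state. For this breaking bond, the forecast of 1.95 Å for N2-C7 was 0.46 Å too long.

The other two bonds both sit on C3. The bond to be broken there runs from C3-C5 at 1.49 Å at the reactant end of the path to C3-C5 at 2.13 Å at the transition state. The new bond at C3 shows C3-N2 at 1.54 Å and C3-N2 at 1.36 Å at the product end of the path.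

Lengths are one measure, and bond orders are a second one that a chemist can compare directly across the four bonds. Here by bond order is meant the Wiberg bond order in the IAO basis, by charge the IAO charge, at B3LYP-D3(BJ)/def2-SVP. The two new bonds show a C5-C7 bond order of 0.59 at the transition state and a C3-N2 bond order of 0.77. The two old bonds show a C3-C5 bond order of 0.29 and an N2-C7 bond order of 0.89. Among the new bonds, C5-C7 has covered 54% of the way to its product bond order, and C3-N2 has covered 65% of the way to its product bond order. Among the old ones, C3-C5 has covered 71% of the way to its product bond order, and N2-C7 has covered 24% of the way to its product bond order. The four forming and breaking bonds have made 54% of their change in bond order on average, with a synchronicity of 0.82 at the transition state. The blind forecast that the transition state would be central holds: the transition state is central. As for the form of the path, the path has a single stage.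

That leaves the cost of the step. Unless something else is named, an energy here is an electronic energy at ωB97M-V/def2-TZVP on geometries from B3LYP-D3(BJ)/def2-SVP in the gas phase, and a barrier is counted from the complex of the two partners. The step as a whole comes to a reaction energy of -12.8 kcal/mol in electronic energy between the minima at the two ends of the path at ωB97M-V/def2-TZVP//B3LYP-D3(BJ)/def2-SVP in the gas phase. Next come the two partners, each priced on its own in the shape it has at the saddle point. The electronic distortion energy of partner B at B3LYP-D3(BJ)/def2-SVP in the gas phase, 29.7 kcal/mol, is smaller than that of partner A, 81.8 kcal/mol. The 81.8 kcal/mol of electronic energy to distort partner A, the 29.7 kcal/mol of electronic energy to distort partner B and the electronic interaction energy of -32.3 kcal/mol between them add up to the barrier of 79.2 kcal/mol in electronic energy above the separated molecules at B3LYP-D3(BJ)/def2-SVP in the gas phase. For the step itself the calculation gives an 89.9 kcal/mol barrier in electronic energy above the complex of the two partners at ωB97M-V/def2-TZVP//B3LYP-D3(BJ)/def2-SVP in the gas phase. The blind forecast of 72.0 kcal/mol for the barrier in electronic energy above the complex of the two partners at ωB97M-V/def2-TZVP//B3LYP-D3(BJ)/def2-SVP in the gas phase was 17.9 kcal/mol too low.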